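Two bonds have to be made in `CC(C)(C)[CH:6]=[N+:1]=[N-:4].c1coc([C:9]#[CH:2])c1>>CC(C)(C)[C@@H:6]1[N:1]=[N:4][CH:2]=[C:9]1c1ccco1`: C6-C9 and N4-C2. Neither of them exists on the left. C6, which carries the tert-butyl group, is the carbon end of the diazo unit, and N4 is its terminal nitrogen. C9 is the alkyne carbon that carries the furan ring, and C2 is the terminal alkyne carbon. No bond is drawn as breaking outright, but C6-N1 drops to a single bond, and the triple bond C9-C2 ends as a double bond. In the product, C6, N1, N4, C2 and C9 stand in a five-membered ring.

As drawn, from left to right, this step is a 1,3-dipolar cycloaddition of a diazo compound to an alkyne.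

How high is the saddle point between these two sides, and how far does that figure depend on the level at which it is evaluated? What does the reaction energy come to at each level? The saddle point and the minima on both sides were optimised at B3LYP-D3(BJ)/def2-SVP, and every other level below is a single point on those geometries.

What follows is electronic energy at B3LYP-D3(BJ)/def2-SVP in the gas phase, with each barrier counted from the separated molecules, wherever nothing else is named. The step has a barrier that comes to 8.3 kcal/mol in electronic energy above the separated molecules at B3LYP-D3(BJ)/def2-SVP in the gas phase. Its two sides are separated by a reaction energy of -58.9 kcal/mol in electronic energy between the separate, relaxed molecules of the two sides at B3LYP-D3(BJ)/def2-SVP in the gas phase. These two figures are the reference for each shift below.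

The single points come in the order of their names, one functional after another and one basis set after another. The first pair uses B3LYP/def2-SVP and B3LYP/6-31G(d). With the first of these, the calculation arrives at a barrier that comes to 17.8 kcal/mol in electronic energy above the separated molecules at B3LYP/def2-SVP//B3LYP-D3(BJ)/def2-SVP in the gas phase. For the two sides it has a reaction energy of -49.7 kcal/mol in electronic energy between the separate, relaxed molecules of the two sides at B3LYP/def2-SVP//B3LYP-D3(BJ)/def2-SVP in the gas phase. Going from B3LYP-D3(BJ)/def2-SVP to B3LYP/def2-SVP//B3LYP-D3(BJ)/def2-SVP, in electronic energy in the gas phase, raises the barrier, counted from the separated molecules, by 9.5 kcal/mol. The second of the pair brings a barrier that comes to 16.2 kcal/mol in electronic energy above the separated molecules at B3LYP/6-31G(d)//B3LYP-D3(BJ)/def2-SVP in the gas phase. Between its two sides stands a reaction energy of -53.3 kcal/mol in electronic energy between the separate, relaxed molecules of the two sides at B3LYP/6-31G(d)//B3LYP-D3(BJ)/def2-SVP in the gas phase. Going from B3LYP-D3(BJ)/def2-SVP to B3LYP/6-31G(d)//B3LYP-D3(BJ)/def2-SVP, in electronic energy in the gas phase, raises the barrier, counted from the separated molecules, by 7.9 kcal/mol.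

What does the next pair give on the same geometries? It uses M06-2X/6-311+G(d,p) and M06-2X/def2-TZVP. The first of them yields a barrier that comes to 10.8 kcal/mol in electronic energy above the separated molecules at M06-2X/6-311+G(d,p)//B3LYP-D3(BJ)/def2-SVP in the gas phase. For the two sides it has a reaction energy of -58.5 kcal/mol in electronic energy between the separate, relaxed molecules of the two sides at M06-2X/6-311+G(d,p)//B3LYP-D3(BJ)/def2-SVP in the gas phase. Going from B3LYP-D3(BJ)/def2-SVP to M06-2X/6-311+G(d,p)//B3LYP-D3(BJ)/def2-SVP, in electronic energy in the gas phase, raises the barrier, counted from the separated molecules, by 2.5 kcal/mol. The second of the pair brings a barrier that comes to 13.1 kcal/mol in electronic energy above the separated molecules at M06-2X/def2-TZVP//B3LYP-D3(BJ)/def2-SVP in the gas phase. Between its two sides stands a reaction energy of -55.6 kcal/mol in electronic energy between the separate, relaxed molecules of the two sides at M06-2X/def2-TZVP//B3LYP-D3(BJ)/def2-SVP in the gas phase. Going from B3LYP-D3(BJ)/def2-SVP to M06-2X/def2-TZVP//B3LYP-D3(BJ)/def2-SVP, in electronic energy in the gas phase, raises the barrier, counted from the separated molecules, by 4.8 kcal/mol.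

The remaining single point uses ωB97X-D/def2-SVP. Here the step has a barrier that comes to 10.8 kcal/mol in electronic energy above the separated molecules at ωB97X-D/def2-SVP//B3LYP-D3(BJ)/def2-SVP in the gas phase. Its two sides are separated by a reaction energy of -64.8 kcal/mol in electronic energy between the separate, relaxed molecules of the two sides at ωB97X-D/def2-SVP//B3LYP-D3(BJ)/def2-SVP in the gas phase. Going from B3LYP-D3(BJ)/def2-SVP to ωB97X-D/def2-SVP//B3LYP-D3(BJ)/def2-SVP, in electronic energy in the gas phase, raises the barrier, counted from the separated molecules, by 2.5 kcal/mol.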